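Student's question: how close can a forecast come to a calculated step when it starts from the drawn structures alone?

Let us go through it slowly. The forecaster could see the structures, the bonds that change, the level of theory and the medium; it could see no number of the calculation. Begin where it began, with the drawing: `CC(C)(C)c1ccc[n:1][c:6]1[N:8]=[N+:9]=[N-:4]>>CC(C)(C)c1ccc[n:1]2[c:6]1[n:8][n:9][n:4]2`. As drawn, from left to right, this step is an azide-tetrazole ring closure.

Read the left side atom by atom. The ring has six members, with N1 as its ring nitrogen and C6 as the carbon next to it. C6 carries the azide chain N8, N9, N4, and N4 is the terminal nitrogen of that chain. A tert-butyl group stands on the other ring carbon next to C6. On the right side N4 is bonded to N1, and that is the one bond that forms. The drawing thereby gains a five-membered ring fused to the six-membered one.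

From this drawing the forecaster reasoned that the lone pair on N1 would attack N4 while the azide chain bent. It pictured N1 as the nucleophile and N4 as the electrophile. The forecaster expected the tert-butyl group to keep the azide away from its own side, and it reasoned that the reactant would already lie in the productive conformer. The forecaster concluded that no conformational penalty should remain, and it guessed a barrier from these points. The forecaster expected N1-N4 at the transition state to be shorter than the nonbonded separation in the reactant and still longer than the final single bond, and it guessed a distance on that ground. The forecaster reasoned that the new bond would be partly formed and the azide partly bent at that point, so it concluded that the transition state should be neither early nor late but central.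

That leaves three things to test: the barrier, the distance and the position of the transition state. Take them in that order.

Energies come in here, and they need one convention. Unless something else is named, an energy here is an electronic energy at ωB97M-V/def2-TZVP on geometries from B3LYP-D3(BJ)/def2-SVP in the gas phase, and a barrier is counted from the reactant at its lowest located minimum. For this closure the calculation gives a barrier of 18.3 kcal/mol in electronic energy above the reactant at its lowest located minimum at ωB97M-V/def2-TZVP//B3LYP-D3(BJ)/def2-SVP in the gas phase. The blind forecast of 21.0 kcal/mol for the barrier in electronic energy above the reactant at its lowest located minimum at ωB97M-V/def2-TZVP//B3LYP-D3(BJ)/def2-SVP in the gas phase lies 2.7 kcal/mol over the calculated value. For the step as a whole there is also a reaction energy in electronic energy between the separate, relaxed molecules of the two sides at ωB97M-V/def2-TZVP//B3LYP-D3(BJ)/def2-SVP in the gas phase that comes to -8.8 kcal/mol.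

Now turn to the gap between the two nitrogens that close the ring. The finished ring has an N1-N4 distance of 1.35 Å at the product end of the path. The optimised structure on the path has an N1-N4 distance of 2.04 Å at the transition state. The forecast of 2.00 Å for N1-N4 is 0.04 Å shorter than the calculated value and counts as a hit.

The last question is what the transition state looks like, and two terms need fixing for it. By bond order is meant the Wiberg bond order in the IAO basis, by charge the IAO charge, at B3LYP-D3(BJ)/def2-SVP. The path has a single stage. Take the two reacting nitrogens one at a time. N1 carries -0.31 e on N1 at the reactant end of the path and -0.19 e on N1 at the transition state. N4 carries -0.13 e on N4 at the reactant end of the path and -0.07 e on N4 at the transition state. The three bonds that change show N1-N4 with a bond order of 0.40, C6-N8 with a bond order of 1.14 and N9-N4 with a bond order of 2.12. N1-N4 has covered 32% of the way to its product bond order. As to where the transition state stands on the path, the blind forecast that the transition state would be central does not hold: the transition state is early.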